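Both reactants, `C[Si](C)(C)Cc1ccc[n:4][c:9]1[N:6]=[N+:5]=[N-:2]` and `[N-:2]=[N+:5]=[N:6][c:9]1[n:4]cccc1-c1ccoc1`, carry an azide on C9 of a pyridine ring, and C9 is bonded directly to the ring nitrogen N4. The azide chain runs from N6 on C9 through N5 to the terminal N2. For the first member the reaction is `C[Si](C)(C)Cc1ccc[n:4][c:9]1[N:6]=[N+:5]=[N-:2]>>C[Si](C)(C)Cc1ccc[n:4]2[c:9]1[n:6][n:5][n:2]2`, and for the second it is `c1cc(-c2ccoc2)[c:9]([N:6]=[N+:5]=[N-:2])[n:4]c1>>c1cc(-c2ccoc2)[c:9]2[n:6][n:5][n:2][n:4]2c1`. The chain closes onto the ring, N4-N2 forms, and a fused tetrazole results in each case. The one change is the group on the ring carbon next to C9, a (trimethylsilyl)methyl group in one member and a 3-furyl group in the other. That group stands on no atom of the closing ring. It stands next to C9, with N4 on the other side of C9.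

From the structures alone one would expect the ring nitrogen to be the centre of the question. The forecaster reasoned that the barrier would depend on how willingly N4 offers its lone pair to N2. The forecaster reasoned that the (trimethylsilyl)methyl group would act as a pure sigma donor and raise the electron density at N4. It would have no pi system to pull density away, and the forecaster reasoned that N4 would become a better nucleophile. The 3-furyl group was thought to donate weakly and to withdraw slightly, and the forecaster thought that its conjugation with the pyridine would stabilize the open azide. The forecaster concluded that the (trimethylsilyl)methyl member would have the lower barrier, and it guessed a size for the gap.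

What follows is electronic energy at ωB97M-V/def2-TZVP on geometries from B3LYP-D3(BJ)/def2-SVP in the gas phase wherever nothing else is named, with each barrier counted from the reactant at its lowest located minimum. On the order of the two members, the blind forecast that the (trimethylsilyl)methyl member would have the lower barrier does not hold: the barrier in electronic energy above the reactant at its lowest located minimum at ωB97M-V/def2-TZVP//B3LYP-D3(BJ)/def2-SVP in the gas phase for the 3-furyl member, 18.6 kcal/mol, is lower than that for the (trimethylsilyl)methyl member, 19.9 kcal/mol. The blind forecast of 1.5 kcal/mol for the gap by which the (trimethylsilyl)methyl member would lie below the other, both barriers taken in electronic energy above the reactant at its lowest located minimum at ωB97M-V/def2-TZVP//B3LYP-D3(BJ)/def2-SVP in the gas phase, came out 2.8 kcal/mol too large.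

Going from the (trimethylsilyl)methyl group to the 3-furyl group on the same ring carbon, the barrier in electronic energy above the reactant at its lowest located minimum at ωB97M-V/def2-TZVP//B3LYP-D3(BJ)/def2-SVP in the gas phase of the 3-furyl member lies 1.3 kcal/mol below that of the (trimethylsilyl)methyl member.

Each transition state can now be examined at the new bond, N4-N2, which joins the ring nitrogen to the azide end. The bond orders are of Wiberg's kind, in the IAO basis, at B3LYP-D3(BJ)/def2-SVP. The two members are about the same in the N4-N2 distance and the share of its change in bond order that N4-N2 has made, all at the transition state. Along the path, the transition state is early in both members.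

The step ends at the fused products `C[Si](C)(C)Cc1cccn2nnnc12` and `c1cc(-c2ccoc2)c2nnnn2c1`. The reaction energy in electronic energy between the separate, relaxed molecules of the two sides at ωB97M-V/def2-TZVP//B3LYP-D3(BJ)/def2-SVP in the gas phase for the (trimethylsilyl)methyl member, -6.6 kcal/mol, is higher than that for the 3-furyl member, -7.7 kcal/mol. Turning back to the barriers, the barrier in electronic energy above the reactant at its lowest located minimum at B3LYP-D3(BJ)/def2-SVP in the gas phase for the (trimethylsilyl)methyl member, 20.0 kcal/mol, is higher than that for the 3-furyl member, 18.4 kcal/mol.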